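The forecaster could see two drawn reactants, `O[CH:4]=[O:6]` and `CC[CH:7]([NH2:5])[CH2:8]N`, the two drawn products, `[H]/[N:5]=[CH:7]/CC` and `N[CH2:8][CH:4](O)[OH:6]`, and the list of bonds that change. It could not see a single geometry, bond order or energy.

What do the drawings say by themselves? C4-C8 forms and O6-H5 forms. C8-C7 breaks and H5-N5 breaks. C7-N5 rises to a double bond, and C4-O6 drops to a single bond. The reacting atoms H5, N5, C7, C8, C4 and O6 make up a ring of six atoms at the transition state.

How high did the forecaster expect the barrier to be? The forecaster reasoned that breaking an unactivated carbon-carbon single bond would be costly. It thought that the amino group next to C8 would do little for negative charge building up on that carbon. It reasoned that the nitrogen on C7 should help by supporting iminium-like character. The forecaster judged the acid carbon C4 to be a poor electrophile. It expected a slight relief from attractive contacts between the two partners at the transition state. From these considerations it guessed a barrier typical, in the forecaster's view, of ene-type transfers that cleave a carbon-carbon bond.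

Where did it expect the transition state to lie? The forecaster assumed that the step would cost energy, and it inferred that the transition state should therefore be late. It expected C8-C7 to be strongly stretched. The forecaster argued that a proton on O6 would make C4 a stronger electrophile, so it expected H5 to sit mostly on O6.

Bond orders (Wiberg, IAO basis) and IAO charges are ours, at B3LYP-D3(BJ)/def2-SVP on the geometries of the RGD1 data set. The saddle point and the energies are that set's own: electronic energies at B3LYP-D3/TZVP in the gas phase, each side as the set optimised it, each molecule on its own. The set assigned the saddle point to this reaction with a trained classifier, and it reports no path followed from it at a DFT level.

What does the carbon skeleton look like at the saddle point? The optimised structure has a C8-C7 distance of 2.61 Å at the transition state. On that length, the forecast of 2.20 Å for C8-C7 is 0.41 Å shorter than the calculated value. The new carbon-carbon contact appears as a C4-C8 distance of 2.12 Å. In bond orders, the same two contacts show C8-C7 with a bond order of 0.23 and C4-C8 with a bond order of 0.47.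

Where is the hydrogen? The calculation places it with an H5-N5 distance of 1.06 Å and an O6-H5 distance of 1.60 Å. The forecast of 1.10 Å for O6-H5 is 0.50 Å shorter than the calculated value. The bond orders around H5 say this: the bond order of H5-N5 at the transition state, 0.73, is larger than that of C8-C7, 0.23, and the bond order of C4-C8 at the transition state, 0.47, is larger than that of O6-H5, 0.16.

What of the two bonds that only change their order? At the saddle point the ring holds C7-N5 with a bond order of 1.49 at the transition state and C4-O6 with a bond order of 1.42.

How far has each bond come? For the carbon-carbon pair, C8-C7 has made 76% of its change in bond order, and C4-C8 has made 49% of its change in bond order. For the two bonds to hydrogen, H5-N5 has made 22% of its change in bond order, and O6-H5 has made 18% of its change in bond order. Among the comparisons that can be drawn, at the transition state, C8-C7 is further along than C4-C8, and at the transition state, C4-C8 is further along than O6-H5. The spread among the four shows up as a synchronicity of 0.66 at the transition state. Over the whole set, the four forming and breaking bonds have made 41% of their change in bond order on average at the transition state. As for the position of the saddle point, the blind forecast that the transition state would be late does not hold: the saddle point is central.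

How do the two sides compare in energy? The computed balance is a reaction energy that comes to 13.6 kcal/mol. For the back reaction there is a reverse barrier above the separate products that comes to 47.9 kcal/mol.

How high is the forward climb? It comes out as a barrier above the separate reactants that comes to 61.5 kcal/mol. Set against this number, the blind forecast of 62.0 kcal/mol for the barrier lies 0.5 kcal/mol over the calculated value and counts as a hit. A second calculation, at the more reliable ωB97M-V/def2-TZVP//B3LYP-D3(BJ)/def2-SVP and with each molecule at its lowest located minimum, gives this step a forward barrier of 75.7 kcal/mol.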